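The question: what does the step `COCc1ccc([C:7]#[N+:1][S-:3])cc1.C[CH:2]=[CH2:5]>>COCc1ccc([C:7]2=[N:1][S:3][C@H:2](C)[CH2:5]2)cc1` build and undo at its labelled atoms, and how does this step stand within its class?

C7 carries a benzene ring, and that ring has a methoxymethyl group in the para position to C7. On C7 stands N1, and on N1 stands S3, a chain of three atoms with a formal positive charge on N1 and a formal negative charge on S3; this molecule is `COCc1ccc([C:7]#[N+:1][S-:3])cc1`. The other molecule, `C[CH:2]=[CH2:5]`, is propene: C2 bears the methyl group and one hydrogen, C5 is a methylene end with two hydrogens, and a double bond joins the two.

As drawn, from left to right, this step is a 1,3-dipolar cycloaddition of a nitrile sulfide to an alkene.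

The product `COCc1ccc([C:7]2=[N:1][S:3][C@H:2](C)[CH2:5]2)cc1` is one molecule with a five-membered ring, and sulfur and nitrogen are neighbours in that ring. Two bonds form: C7-C5 joins the carbon bearing the benzene ring to the methylene end, and S3-C2 joins sulfur to the carbon bearing the methyl group. No drawn bond is gone outright: C5-C2 drops to a single bond, and C7-N1, triple on the left, is a double bond on the right. The formal charges on N1 and S3 are absent from the product as drawn. C2 has four different substituents in the product, namely S3, C5, the methyl group and hydrogen, and it is drawn with one defined configuration.

Each reaction energy is taken between the separate, relaxed molecules of the two sides; both levels are run on one set of geometries, from B3LYP-D3(BJ)/def2-SVP; the energies are electronic, in the gas phase. For this step the calculation gives a reaction energy of -46.6 kcal/mol at M06-2X/def2-TZVP and of -52.3 kcal/mol at ωB97M-V/def2-TZVP; that is a shift of -5.7 kcal/mol. Over 792 counted steps of this class, the shift has a median of -6.0 kcal/mol, eight of ten from -6.6 kcal/mol to -5.3 kcal/mol; among those counted, this step lies inside that span. With a further step of this class in hand, the estimate of the reaction energy at ωB97M-V/def2-TZVP is the value at M06-2X/def2-TZVP less 6.0 kcal/mol, give or take 0.7 kcal/mol, that span's farthest reach from its median; such a margin covers the move from one level to the other and says nothing of the error left at the second. Worked on this step, -46.6 kcal/mol less 6.0 kcal/mol makes -52.6 kcal/mol; the calculation at ωB97M-V/def2-TZVP has -52.3 kcal/mol, 0.3 kcal/mol away, inside the margin.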